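As drawn, the diene `[CH2:7]=[CH:2]/[CH:3]=[CH:9]/C(F)(F)F` carries a trifluoromethyl group on C9, one end of the four-carbon chain C9, C3, C2, C7, and the other end, C7, is a plain methylene. The alkene partner `[CH2:5]=[CH:8][N+](=O)[O-]` carries a nitro group on C8, and C5 is again a methylene end. In the product `O=[N+]([O-])[C@@H:8]1[CH2:5][CH2:7][CH:2]=[CH:3][C@H:9]1C(F)(F)F` the chain and the alkene are joined into a cyclohexene. C7-C5 forms and C9-C8 forms, so the trifluoromethyl and nitro groups end on neighbouring ring carbons. C2-C3 rises to a double bond. C7-C2, C3-C9 and C5-C8 each drops to a single bond. At the saddle point the reacting atoms form a ring of six atoms, and its shape is exo.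

From the structures alone, the forecaster reasoned that the nitro group draws electron density out of the alkene. It reasoned that the trifluoromethyl group does the same to the diene, so that the frontier gap between the partners should widen. The forecaster thought of an unsubstituted ring closure of this kind as the reference point. The nitro group was expected to bring the barrier somewhat below that reference, and the trifluoromethyl group with the adjacent placement of the two substituents was expected to push it back. For the reaction energy, the forecaster argued that exchanging two pi bonds for two sigma bonds should release much energy, and it expected the neighbouring substituents to take a small part of that back.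

A barrier is a number only once its convention is fixed: barriers are counted from the separated molecules; unless something else is named they are given in electronic energy, in the gas phase, at ωB97M-V/def2-TZVP//B3LYP-D3(BJ)/def2-SVP. For this saddle point the calculation finds an 18.1 kcal/mol barrier in electronic energy above the separated molecules at ωB97M-V/def2-TZVP//B3LYP-D3(BJ)/def2-SVP in the gas phase. On the height of the climb, the blind forecast of 20.0 kcal/mol for the barrier in electronic energy above the separated molecules at ωB97M-V/def2-TZVP//B3LYP-D3(BJ)/def2-SVP in the gas phase lies 1.9 kcal/mol over the calculated value and counts as a hit. The two sides of the reaction are separated by a -50.2 kcal/mol reaction energy in electronic energy between the separate, relaxed molecules of the two sides at ωB97M-V/def2-TZVP//B3LYP-D3(BJ)/def2-SVP in the gas phase. The blind forecast of -38.0 kcal/mol for the reaction energy in electronic energy between the separate, relaxed molecules of the two sides at ωB97M-V/def2-TZVP//B3LYP-D3(BJ)/def2-SVP in the gas phase lies 12.2 kcal/mol over the calculated value.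

The same saddle point can be quoted with other numbers when the geometries are kept and only the energy evaluation is exchanged: keeping the structures of the saddle point and of the minima on both sides as B3LYP-D3(BJ)/def2-SVP gave them, the barrier in electronic energy above the separated molecules in the gas phase is 10.1 kcal/mol at B3LYP-D3(BJ)/def2-SVP, 18.8 kcal/mol at B3LYP/6-31G(d), 17.4 kcal/mol at ωB97X-D/6-311+G(d,p), 19.1 kcal/mol at ωB97X-D/def2-TZVP and 18.1 kcal/mol at ωB97M-V/def2-TZVP. Each of these can be restated as a shift against the level of the geometry. For the first alternative, set against B3LYP-D3(BJ)/def2-SVP, B3LYP/6-31G(d)//B3LYP-D3(BJ)/def2-SVP raises the barrier, counted from the separated molecules, by 8.7 kcal/mol, both in electronic energy in the gas phase. With the range-separated functional in the Pople basis, set against B3LYP-D3(BJ)/def2-SVP, ωB97X-D/6-311+G(d,p)//B3LYP-D3(BJ)/def2-SVP raises the barrier, counted from the separated molecules, by 7.3 kcal/mol, both in electronic energy in the gas phase. In the triple-zeta basis, set against B3LYP-D3(BJ)/def2-SVP, ωB97X-D/def2-TZVP//B3LYP-D3(BJ)/def2-SVP raises the barrier, counted from the separated molecules, by 9.0 kcal/mol, both in electronic energy in the gas phase.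

The medium comes last. For the toluene continuum in its conductor-like form, going from the gas phase to a conductor-like polarizable continuum model of toluene at B3LYP-D3(BJ)/def2-SVP, in electronic energy, moves the barrier, counted from the separated molecules, by 0.1 kcal/mol, which counts as about the same. The density-based model of the same solvent was also applied: going from the gas phase to the SMD (solvation model based on density) continuum model of toluene at B3LYP-D3(BJ)/def2-SVP, in electronic energy, moves the barrier, counted from the separated molecules, by 0.1 kcal/mol, which counts as about the same. For acetonitrile, going from the gas phase to a conductor-like polarizable continuum model of acetonitrile at B3LYP-D3(BJ)/def2-SVP, in electronic energy, moves the barrier, counted from the separated molecules, by 0.0 kcal/mol, which counts as about the same. Finally, going from the gas phase to the SMD (solvation model based on density) continuum model of acetonitrile at B3LYP-D3(BJ)/def2-SVP, in electronic energy, moves the barrier, counted from the separated molecules, by 0.7 kcal/mol, which counts as about the same.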